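In `Cc1ccc(-[n:2]2[n:8][n:3][c:7](-c3ccccc3)[n:1]2)cc1` a tolyl group sits on N2 and a phenyl group on C7, and N1 lies between these two atoms in the five-membered ring. N8 and N3 complete the ring and carry no substituent. The labelled step is `Cc1ccc(-[n:2]2[n:8][n:3][c:7](-c3ccccc3)[n:1]2)cc1>>Cc1ccc([N-:2][N+:1]#[C:7]c2ccccc2)cc1.[N:8]#[N:3]`. As drawn, from left to right, this step is a loss of dinitrogen from a 2,5-disubstituted tetrazole to a nitrile imine. Two ring bonds break, C7-N3 and N2-N8. N8 and N3 leave as `N#N`, drawn with a triple bond. N2, N1 and C7 stay joined in `Cc1ccc([N-:2][N+:1]#[C:7]c2ccccc2)cc1`, which is drawn with a triple bond between N1 and C7, a formal positive charge on N1 and a formal negative charge on N2.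

From the structures, opening this ring should cost the stabilisation of the intact ring, and the nitrile imine should be a high-energy species. The forecaster reasoned that the triple bond of dinitrogen would offset this cost only in part, and it expected the step to be uphill in electronic energy. For the climb to the saddle point, the forecaster thought that the tolyl and phenyl groups would lower the barrier. It reasoned that the two ring bonds would remain strong bonds all the same.

How high is the saddle point of this step? Unless something else is named, an energy here is an electronic energy at ωB97M-V/def2-TZVP on geometries from B3LYP-D3(BJ)/def2-SVP in the gas phase, and a barrier is counted from the reactant at its lowest located minimum. For the bare climb the calculation gives a barrier in electronic energy above the reactant at its lowest located minimum at ωB97M-V/def2-TZVP//B3LYP-D3(BJ)/def2-SVP in the gas phase that comes to 47.7 kcal/mol. The blind forecast of 38.0 kcal/mol for the barrier in electronic energy above the reactant at its lowest located minimum at ωB97M-V/def2-TZVP//B3LYP-D3(BJ)/def2-SVP in the gas phase lies 9.7 kcal/mol under the calculated value.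

The same saddle point can be quoted in other kinds of energy. The first step along this series brings a barrier in electronic energy with zero-point energy above the reactant at its lowest located minimum at ωB97M-V/def2-TZVP//B3LYP-D3(BJ)/def2-SVP in the gas phase that comes to 44.0 kcal/mol. Next comes a barrier in enthalpy above the reactant at its lowest located minimum at ωB97M-V/def2-TZVP//B3LYP-D3(BJ)/def2-SVP in the gas phase that comes to 44.7 kcal/mol. The free energy of activation is the difference in Gibbs free energy between the saddle point and the reactant, the quantity that enters the rate constant of the step. For this step the calculation has a barrier in free energy (harmonic, 1 atm) above the reactant at its lowest located minimum at ωB97M-V/def2-TZVP//B3LYP-D3(BJ)/def2-SVP in the gas phase that comes to 42.3 kcal/mol. Beside it stands a barrier in free energy (low modes after Grimme, 1 atm) above the reactant at its lowest located minimum at ωB97M-V/def2-TZVP//B3LYP-D3(BJ)/def2-SVP in the gas phase that comes to 43.0 kcal/mol. The other standard state brings a barrier in free energy (harmonic, 1 M) above the reactant at its lowest located minimum at ωB97M-V/def2-TZVP//B3LYP-D3(BJ)/def2-SVP in the gas phase that comes to 42.3 kcal/mol and a barrier in free energy (low modes after Grimme, 1 M) above the reactant at its lowest located minimum at ωB97M-V/def2-TZVP//B3LYP-D3(BJ)/def2-SVP in the gas phase that comes to 43.0 kcal/mol.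

The geometries can stay fixed while the method of the energy changes. With the saddle point and the minima on both sides kept as optimised at B3LYP-D3(BJ)/def2-SVP, the barrier in electronic energy above the reactant at its lowest located minimum in the gas phase comes to 39.0 kcal/mol at B3LYP-D3(BJ)/def2-SVP, 38.4 kcal/mol at B3LYP-D3(BJ)/6-31G(d), 45.6 kcal/mol at M06-2X/6-311+G(d,p), 47.5 kcal/mol at ωB97X-D/def2-TZVP and 47.7 kcal/mol at ωB97M-V/def2-TZVP. The first comparison concerns the basis set: going from B3LYP-D3(BJ)/def2-SVP to B3LYP-D3(BJ)/6-31G(d)//B3LYP-D3(BJ)/def2-SVP, in electronic energy in the gas phase, moves the barrier, counted from the reactant at its lowest located minimum, by 0.6 kcal/mol, which counts as about the same. Then, going from B3LYP-D3(BJ)/def2-SVP to M06-2X/6-311+G(d,p)//B3LYP-D3(BJ)/def2-SVP, in electronic energy in the gas phase, raises the barrier, counted from the reactant at its lowest located minimum, by 6.5 kcal/mol. Likewise, going from B3LYP-D3(BJ)/def2-SVP to ωB97X-D/def2-TZVP//B3LYP-D3(BJ)/def2-SVP, in electronic energy in the gas phase, raises the barrier, counted from the reactant at its lowest located minimum, by 8.4 kcal/mol.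

Continuum media come last. Going from the gas phase to a conductor-like polarizable continuum model of acetonitrile at B3LYP-D3(BJ)/def2-SVP, in electronic energy, raises the barrier, counted from the reactant at its lowest located minimum, by 1.5 kcal/mol. In the second model, going from the gas phase to the SMD (solvation model based on density) continuum model of acetonitrile at B3LYP-D3(BJ)/def2-SVP, in electronic energy, raises the barrier, counted from the reactant at its lowest located minimum, by 2.5 kcal/mol. Turning to the other medium, going from the gas phase to a conductor-like polarizable continuum model of toluene at B3LYP-D3(BJ)/def2-SVP, in electronic energy, moves the barrier, counted from the reactant at its lowest located minimum, by 0.9 kcal/mol, which counts as about the same. Then, going from the gas phase to the SMD (solvation model based on density) continuum model of toluene at B3LYP-D3(BJ)/def2-SVP, in electronic energy, raises the barrier, counted from the reactant at its lowest located minimum, by 1.8 kcal/mol.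

What remains is the far end of the path. The step has a reaction energy in electronic energy between the minima at the two ends of the path at ωB97M-V/def2-TZVP//B3LYP-D3(BJ)/def2-SVP in the gas phase that comes to 21.9 kcal/mol. The calculation also holds a reaction energy in electronic energy between the minima at the two ends of the path at B3LYP-D3(BJ)/def2-SVP in the gas phase that comes to 19.0 kcal/mol. The two sides show a reaction energy in electronic energy between the separate, relaxed molecules of the two sides at ωB97M-V/def2-TZVP//B3LYP-D3(BJ)/def2-SVP in the gas phase that comes to 23.9 kcal/mol. On this last quantity, the blind forecast of 22.0 kcal/mol for the reaction energy in electronic energy between the separate, relaxed molecules of the two sides at ωB97M-V/def2-TZVP//B3LYP-D3(BJ)/def2-SVP in the gas phase lies 1.9 kcal/mol under the calculated value and counts as a hit.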